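How far apart do the barriers of this step lie at two levels of theory, and what do I allow for on a next step of its class?

Let us read the groups off the drawing, `C[C:1](/[N:3]=[C:4](\C)O)=[CH:9]/N>>C[C:1]1=[N:3][C:4](C)(O)[CH:9]1N`: a methyl group sits on C1, a methyl group and a hydroxyl group sit on C4, and an amino group and one hydrogen sit on C9. What changes in this step is this: a carbon-carbon bond forms, a carbon-nitrogen single bond becomes a double bond, a carbon-carbon double bond becomes a single bond and a carbon-nitrogen double bond becomes a single bond; the class of this step holds steps that start from one molecule, taken from a public data set and computed anew, that share one pattern of such changes with it. Of a structure only the changing bonds, and which of them have an atom in common, decide on membership; 10 non-hydrogen atoms is the largest member's size.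

The reactant `C[C:1](=[CH:9]/N)/[N:3]=[C:4](\C)O` is an open chain whose reacting atoms run C9, C1, N3, C4, with a double bond between C9 and C1, a second double bond between N3 and C4, and the single bond C1-N3 joining the two. The two ends of that run, C9 and C4, are the atoms that meet: C4-C9 forms. C1-C9 drops to a single bond, C4-N3 drops to a single bond, and C1-N3 rises to a double bond. At the saddle point the reacting atoms form a ring of four atoms. What is new in the product `C[C:1]1=[N:3][C:4](C)(O)[CH:9]1N` is a four-membered ring closed by the bond between C4 and C9, and each of these two carbons now bears four single bonds.

Barriers from the minimum at the reactant end of the path, in electronic energy, in the gas phase, on geometries optimised at B3LYP-D3(BJ)/def2-SVP. The barrier of this step: 54.1 kcal/mol at M06-2X/def2-TZVP; 51.7 kcal/mol at ωB97M-V/def2-TZVP; the move, -2.4 kcal/mol. Its class, 289 steps computed alike, has a median of -2.1 kcal/mol for that change, with eight of ten from -2.8 kcal/mol to -1.5 kcal/mol: this step lies inside that span. What carries over to a next step computed alike is the barrier at M06-2X/def2-TZVP plus the class's median, with an allowance of 0.7 kcal/mol, as an estimate of the barrier at ωB97M-V/def2-TZVP: eight of ten or more of the counted steps lay inside. With nothing added this step's barriers at M06-2X/def2-TZVP and at ωB97M-V/def2-TZVP lie 2.4 kcal/mol apart; the sum with the median, 52.0 kcal/mol, is 0.3 kcal/mol off, within the allowance. This step belongs to the 289 steps counted.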